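How high is the barrier to turning the amide group of this piperazine? The molecule is `c1(N2[C@@H]([CH2:6][N:1]([C:4]([CH:2]3CCCCCC3)=[O:3])[CH2:5]C2)C)ncccc1`. Its ring holds two nitrogens facing each other. One of them, N1, carries the acyl group; the other carries a pyridine ring, attached through the carbon beside the pyridine nitrogen. A methyl group sits on the ring carbon between that pyridyl-bearing nitrogen and C6, and a plain methylene stands between that nitrogen and C5. C4 is the carbonyl carbon: it holds O3, N1 and C2, and C2 is the ring carbon of a cycloheptyl group. The moving part is C4-N1, the bond that joins the carbonyl to the piperazine ring. What happens here is a turn about the bond from carbon to nitrogen in a tertiary amide. Around it stand four atoms: O3 and C2 on C4, C5 and C6 on N1. The neural network potential OrbMol v2 supplied both geometries and energies.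

A forecaster saw only the drawing and the motion. The forecaster reasoned that C4-N1 held partial double-bond character, as the lone pair on N1 spread into the carbonyl, and that turning the bond would break this overlap and leave N1 pyramidal at the top of the barrier. In the gas phase, with no polar surroundings to give the polar ground state extra stabilisation, the barrier was judged to sit in the usual range for tertiary amides and a little below its value in polar media. The bulky cycloheptyl group was thought to crowd whichever ring carbon lay syn to it, and the relief of that strain on twisting, along with the inductive pull of the far ring nitrogen on N1, was taken to trim the barrier slightly. The two end forms seemed to differ only in which ring methylene faced the oxygen, with the real distinction lying one bond further out, at the methyl branch beside C6, and that remote asymmetry pointed to an almost thermoneutral change. Placing C6 beside the cycloheptyl group, as in the start, looked marginally worse than or comparable to the end, yet the forecaster still committed to a small positive value for the end against the start. At the saddle point the lost overlap was expected to stretch the axis clearly.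

The zero is the first minimum, with gas-phase electronic energy, where nothing else is named. The computation finds a 14.5 kcal/mol barrier in electronic energy. The barrier belongs to one initial conformer. The guess for the barrier in electronic energy, 15.0 kcal/mol, turned out 0.5 kcal/mol too high. Thermal terms then give 14.1 kcal/mol as the free energy of activation at 298 K (Grimme's treatment of low modes), and the same saddle point demands 16.7 kcal/mol in electronic energy for the reverse step. The end lies 2.2 kcal/mol below the start in electronic energy. In free energy at 298 K the end lies at -1.4 kcal/mol against the start. For end minus start in electronic energy the guess stood at 0.2 kcal/mol, 2.4 kcal/mol too high. In the form it leaves C5 stands on the side of O3, and in the form it reaches C6 does. Just one of the two ways over the top was computed. The torsion O3-C4-N1-C6 reads 65° at the saddle, against about -175° in the form it leaves and about -5° in the form it reaches. At the transition state the torsion O3-C4-N1-C5 comes to -63°; it is about 0° in the form it leaves and about -160° in the form it reaches. At the transition state C5 and C6 straddle the carbonyl plane and lean toward O3. The potential was trained to match ωB97M-V in def2-TZVPD. C4-N1 goes from 1.36 Å through 1.44 Å at the saddle point to 1.37 Å. On the axis at the saddle point the forecaster named 1.45 Å, which is 0.01 Å too long. The angle sum at N1 reads about 335° in the transition state, against 360° in the form it leaves and 354° in the form it reaches. At the transition state C4-O3 stands at 1.21 Å; it is 1.22 Å in the form it leaves and 1.22 Å in the form it reaches. At the saddle point C4-C2 reads 1.51 Å; it is 1.53 Å in the form it leaves and 1.53 Å in the form it reaches.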